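What becomes of the atoms when carbon monoxide meets dimethylcyanamide, and how high is the barrier of that step?

Start with the drawing, `[C-:2]#[O+:1].C[N:5](C)[C:8]#N>>C[N:5](C)[C:2](=[O:1])[C:8]#N`: N5 carries two methyl groups and is bonded to C8, the carbon of a cyano group, while C2 is the carbon of carbon monoxide, joined to O1 by a triple bond. The steps classed with this one are steps that start from two molecules, taken from a public data set and computed anew; they share one pattern of bonds with it: a carbon-carbon bond forms, a carbon-nitrogen bond forms, a carbon-nitrogen bond breaks and a carbon-oxygen triple bond becomes a double bond. In the steps of one class the same bonds change and the same ones share an atom; the members have at most 10 non-hydrogen atoms.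

Now look at each molecule in turn. In `[C-:2]#[O+:1]`, C2 bears the formal negative charge and O1 bears the formal positive charge. C2 has no other neighbour, and it is the one atom at which both new bonds arise. In `C[N:5](C)[C:8]#N`, the single bond N5-C8 links the amine nitrogen to the cyano carbon, and this is the bond that breaks. Two bonds form: C2-C8 and N5-C2. C2-O1, a triple bond in the reactant, is a double bond in the product. At the saddle point three of the four labelled atoms, C2, C8 and N5, form a ring, and O1 lies outside it. In the product, `C[N:5](C)[C:2](=[O:1])[C:8]#N`, C2 bears three groups: the oxygen O1, the nitrogen N5 with its two methyl groups, and the cyano group through C8. The formal charges of carbon monoxide are gone from the drawing.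

In this class two molecules meet at the saddle point; level, geometries and harmonic frequencies: B3LYP-D3(BJ)/def2-SVP; ideal gases, 298.15 K, 1 atm each; barriers count from the separated molecules. Zero-point energy, thermal enthalpy and entropy all change on the way up; the first two changes, and minus the temperature times the third, make the electronic barrier a free energy of activation. In free energy the barrier of this step reads 66.0 kcal/mol, in electronic energy 56.2 kcal/mol: they differ by the correction, +9.8 kcal/mol. Taken alone the entropy term amounts to +10.6 kcal/mol; joining two freely moving molecules into one unit at the saddle point trades translation and rotation for vibration. In the 66 steps counted for this class the median correction is +10.5 kcal/mol, four in five from +9.5 kcal/mol to +11.4 kcal/mol; this step's correction lies inside that range. For a further step of the class: its electronic barrier plus 10.5 kcal/mol, margin 1.0 kcal/mol: enough in at least four of five counted steps. Applied here the rule yields 66.7 kcal/mol, the calculation 66.0 kcal/mol; that leaves 0.7 kcal/mol, which is inside the margin. On the same geometries the more reliable ωB97M-V/def2-TZVP gives this step an electronic barrier of 65.3 kcal/mol.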